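Let us put on the board what the forecaster could see and what it could not. It had the two drawn structures, the reactant `C[C:2](CC[NH:9][NH2:1])=[O:6]` and the product `[H]/[N:1]=[N:9]/CC[CH:2](C)[OH:6]`, the bonds that change, the method and the medium. It had no energy, no length and no bond order.

From the drawing alone we can read the following. A ketone carbon, C2, carries a methyl group and a chain of two methylene groups that ends at N9. N9 bears H9 and is bonded to the terminal nitrogen N1, which bears H1. In the product the former H9 sits on C2 and the former H1 sits on O6. C2-H9 forms and O6-H1 forms, while N9-H9 breaks and N1-H1 breaks. N9-N1 rises to a double bond, and C2-O6 drops to a single bond. The reacting atoms C2, O6, H1, N1, N9 and H9 close a ring of six.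

Now the reasoning toward the guesses. The forecaster pictured a double hydrogen transfer through that ring, with the tether making the arrangement bicyclic. It reasoned that H9 would travel like a hydride toward the carbonyl carbon, and that H1 would travel like a proton toward the oxygen. The forecaster argued that two strong bonds from nitrogen to hydrogen would have to be given up while the bond between the nitrogens would be only partly strengthened. It thought that the carbonyl pi bond would have to be sacrificed as well, so the transfer should be intrinsically costly. The forecaster judged that the methyl group and the tether would not change that view of the barrier. On the geometry, the forecaster assumed that the proton transfer to oxygen would run ahead of the transfer to carbon. It therefore expected H1 to sit between its two partners with both distances stretched, and it expected the saddle point as a whole to be central.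

We turn to the optimised structure, and we begin with the proton side of the ring. In the reactant we have N1-H1 at 1.02 Å at the reactant end of the path. At the saddle point the calculation finds N1-H1 at 1.19 Å at the transition state. On this breaking bond, the forecast of 1.22 Å for N1-H1 came out 0.03 Å too long, which counts as a hit. The partner of H1 on the other side is O6, and the same geometry has O6-H1 at 1.32 Å. The forecast of 1.25 Å for O6-H1 came out 0.07 Å too short, which counts as a hit. For reference, the finished alcohol shows O6-H1 at 0.97 Å at the product end of the path.

The other side of the ring is the path of H9. There the computed structure shows N9-H9 at 1.43 Å at the transition state and C2-H9 at 1.28 Å. The vibration that carries the system across the saddle has a single imaginary frequency of 1390i cm-1.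

How far has each bond come? A word on the terms we use: by bond order is meant the Wiberg bond order in the IAO basis, by charge the IAO charge, at B3LYP-D3(BJ)/def2-SVP. For the two bonds of H9, N9-H9 has made 60% of its change in bond order at the transition state, and C2-H9 has made 57% of its change in bond order. For the two bonds of H1, N1-H1 has made 39% of its change in bond order, and O6-H1 has made 40% of its change in bond order. The guess that the proton transfer to oxygen would run ahead therefore does not hold: the transfer to carbon is further along. Over the whole set, the four forming and breaking bonds have made 49% of their change in bond order on average. The two heavy-atom bonds of the ring are caught with a bond order of 1.44 for N9-N1 and a bond order of 1.27 for C2-O6. Where the saddle point lies on the path: the blind forecast that the transition state would be central holds: the saddle point is central.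

What remains is the height of the climb. Our convention for energies is this: barriers are counted from the minimum at the reactant end of the path; unless something else is named they are given in electronic energy, in the gas phase, at ωB97M-V/def2-TZVP//B3LYP-D3(BJ)/def2-SVP. Between the two ends we get a 4.4 kcal/mol reaction energy in electronic energy between the minima at the two ends of the path at ωB97M-V/def2-TZVP//B3LYP-D3(BJ)/def2-SVP in the gas phase. For the step itself the calculation gives a 51.1 kcal/mol barrier in electronic energy above the minimum at the reactant end of the path at ωB97M-V/def2-TZVP//B3LYP-D3(BJ)/def2-SVP in the gas phase. As to that height, the blind forecast of 44.0 kcal/mol for the barrier in electronic energy above the minimum at the reactant end of the path at ωB97M-V/def2-TZVP//B3LYP-D3(BJ)/def2-SVP in the gas phase came out 7.1 kcal/mol too low.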